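Start with what sits on the reacting atoms in this step: `C[C:8]#[N+:6][S-:4].COC(=O)[C:2]#[C:3]C(F)(F)F>>COC(=O)[c:2]1[c:8](C)[n:6][s:4][c:3]1C(F)(F)F`. On the left, C8 carries a methyl group and is joined to N6, which holds the terminal sulfur S4. You can read the formal charges straight off the drawing: positive on N6, negative on S4. In the alkyne, C2 carries the ester group and C3 carries the trifluoromethyl group. Which bonds must form? You need C8-C2 and S4-C3. The product on the right is a five-membered ring with sulfur and nitrogen side by side.

As drawn, from left to right, this step is a 1,3-dipolar cycloaddition of a nitrile sulfide to an alkyne.

How hard should this be? From the structures one would expect the nitrile sulfide to be a high-energy, weakly bound partner with a small gap between its frontier orbitals. The forecaster reasoned that both groups on the alkyne would pull density out of the triple bond. It reasoned that this would strengthen the interaction with the filled orbital of the dipole. A ready step was expected, and part of its cost should lie in bringing the two molecules together and distorting the linear dipole. And how far down should the step go? The forecaster argued that two pi bonds would be traded for two sigma bonds. Consuming the unstable dipole and gaining an aromatic ring should add to that release, and a strongly downhill step was expected.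

Before any number, you need the convention: energies are given in electronic energy at ωB97M-V/def2-TZVP//B3LYP-D3(BJ)/def2-SVP in the gas phase, unless something else is named, and a barrier is counted from the separated molecules.

So how high is the pass? The calculation arrives at a barrier in electronic energy above the separated molecules at ωB97M-V/def2-TZVP//B3LYP-D3(BJ)/def2-SVP in the gas phase that comes to 1.8 kcal/mol. The blind forecast of 9.0 kcal/mol for the barrier in electronic energy above the separated molecules at ωB97M-V/def2-TZVP//B3LYP-D3(BJ)/def2-SVP in the gas phase was 7.2 kcal/mol too high. Start the count at the complex of the two partners, and you meet a barrier in electronic energy above the complex of the two partners at ωB97M-V/def2-TZVP//B3LYP-D3(BJ)/def2-SVP in the gas phase that comes to 8.5 kcal/mol.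

Now go back to the separated molecules and walk through the kinds of energy. With zero-point energy in the count, you get a barrier in electronic energy with zero-point energy above the separated molecules at ωB97M-V/def2-TZVP//B3LYP-D3(BJ)/def2-SVP in the gas phase that comes to 2.4 kcal/mol. Enthalpy gives a barrier in enthalpy above the separated molecules at ωB97M-V/def2-TZVP//B3LYP-D3(BJ)/def2-SVP in the gas phase that comes to 2.1 kcal/mol. What about free energy? Going from electronic energy to free energy (harmonic, 1 atm) at B3LYP-D3(BJ)/def2-SVP in the gas phase raises the barrier, counted from the separated molecules, by 12.8 kcal/mol. At the reference level of this text, you then have a barrier in free energy (harmonic, 1 atm) above the separated molecules at ωB97M-V/def2-TZVP//B3LYP-D3(BJ)/def2-SVP in the gas phase that comes to 14.6 kcal/mol. Treat the low modes after Grimme, and you reach a barrier in free energy (low modes after Grimme, 1 atm) above the separated molecules at ωB97M-V/def2-TZVP//B3LYP-D3(BJ)/def2-SVP in the gas phase that comes to 15.1 kcal/mol.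

One more choice remains for you. The standard state of a free energy for dissolved species is the reference concentration at which every molecule is counted. On that molar footing, the harmonic treatment gives a barrier in free energy (harmonic, 1 M) above the separated molecules at ωB97M-V/def2-TZVP//B3LYP-D3(BJ)/def2-SVP in the gas phase that comes to 12.7 kcal/mol. With the low modes after Grimme, you arrive at a barrier in free energy (low modes after Grimme, 1 M) above the separated molecules at ωB97M-V/def2-TZVP//B3LYP-D3(BJ)/def2-SVP in the gas phase that comes to 13.2 kcal/mol.

Where does the step lead?

The path shows a reaction energy of -85.7 kcal/mol in electronic energy between the minima at the two ends of the path at ωB97M-V/def2-TZVP//B3LYP-D3(BJ)/def2-SVP in the gas phase. The geometry level shows a reaction energy of -78.1 kcal/mol in electronic energy between the minima at the two ends of the path at B3LYP-D3(BJ)/def2-SVP in the gas phase. The free molecules show a reaction energy of -93.7 kcal/mol in electronic energy between the separate, relaxed molecules of the two sides at ωB97M-V/def2-TZVP//B3LYP-D3(BJ)/def2-SVP in the gas phase. The blind forecast of -78.0 kcal/mol for the reaction energy in electronic energy between the separate, relaxed molecules of the two sides at ωB97M-V/def2-TZVP//B3LYP-D3(BJ)/def2-SVP in the gas phase was 15.7 kcal/mol too high.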